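Four atoms, one small ring: that was what the forecaster thought on seeing the structures. I keep that in mind and lay the atoms out for myself.

I name the molecules. Partner A is `[H]/N=[CH:5]/[O:2]C`, which bears O2 and C5, and partner B is `C/[CH:8]=[CH:4]\N`, which bears C4 and C8. The whole change is `C/[CH:8]=[CH:4]\N.[H]/N=[CH:5]/[O:2]C>>[H]/N=[CH:5]/[C@H:4](N)[C@H:8](C)[O:2]C`. I read the drawn structures. C5 carries the imino nitrogen and the methoxy oxygen O2. C4 carries the amino group. C8 carries the methyl group. C5-C4 forms. O2-C8 forms. C5-O2 breaks. The reacting atoms C5, C4, C8 and O2 make a ring of four atoms at the transition state.

Now the forecast, step by step. The forecaster reasoned that the methoxy group would slide from C5 to C8 while the carbon-carbon bond closes. It reasoned that the amino group should be of limited help, since the nucleophilic end of such an alkene was thought to be C8 and the new carbon-carbon bond would have to start at C4. The forecaster thought the imino nitrogen would let C5 accept a bond and let O2 leave. The methyl group was expected to steady some positive character at C8 as the oxygen arrives. The forecaster judged that a four-centred shift would be an awkward geometry without special stabilisation, and from that it guessed its barrier. On geometry, the forecaster pictured the two partial bonds as long and alike, the carbon-carbon one expected to be a touch the longer. The forecaster argued that the carbon-carbon bond would be partly made and that the oxygen would sit midway between its old and new carbon, so the saddle point should be neither early nor late but central.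

That is the forecast. I move on to the calculation and take geometry as my starting point.

I look at the new carbon-carbon bond. The optimised saddle point has a C5-C4 distance of 1.81 Å at the transition state. The forecast of 2.15 Å for C5-C4 is 0.34 Å longer than the calculated value. For scale, the same bond ends at a C5-C4 distance of 1.51 Å at the product end of the path.

Then the oxygen's new bond. Here the structure has an O2-C8 distance of 1.95 Å at the transition state. For this contact, the forecast of 2.10 Å for O2-C8 is 0.15 Å longer than the calculated value and counts as a hit. But the guess that the carbon-carbon bond would be the longer does not hold: it is shorter than O2-C8. The old bond of that oxygen comes next, and C5-O2 at the transition state, 1.54 Å, is shorter than O2-C8, 1.95 Å. So the oxygen sits nearer its old carbon, not midway as the forecaster guessed.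

Now I need a height, and a convention for it. To fix terms: the level is ωB97M-V/def2-TZVP//B3LYP-D3(BJ)/def2-SVP in the gas phase and the energies are given in electronic energy, unless something else is named; a barrier is counted from the complex of the two partners. The climb comes out as a barrier of 68.3 kcal/mol in electronic energy above the complex of the two partners at ωB97M-V/def2-TZVP//B3LYP-D3(BJ)/def2-SVP in the gas phase. The blind forecast of 35.0 kcal/mol for the barrier in electronic energy above the complex of the two partners at ωB97M-V/def2-TZVP//B3LYP-D3(BJ)/def2-SVP in the gas phase lies 33.3 kcal/mol under the calculated value. Across the whole step I find a reaction energy of -3.3 kcal/mol in electronic energy between the minima at the two ends of the path at ωB97M-V/def2-TZVP//B3LYP-D3(BJ)/def2-SVP in the gas phase.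

What remains is the position of the saddle point on the way from reactants to product. I need bond orders for that. A word on definitions: the charges are IAO charges and the bond orders are of Wiberg's kind, in the IAO basis, at B3LYP-D3(BJ)/def2-SVP. I go through the bonds one at a time. C5-C4 has covered 61% of the way to its product bond order at the transition state. O2-C8 has covered 37% of the way to its product bond order. C5-O2 has covered 34% of the way to its product bond order. In the mean, the three forming and breaking bonds have made 44% of their change in bond order on average. On where that places the saddle point: the blind forecast that the transition state would be central holds: this is a central transition state.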